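`COC(OC)[C:6]1=[CH:1][C@@H:2](C)[N:3]=[N:4][CH2:9]1>>COC(OC)[C:6](/[CH:1]=[CH:2]\C)=[CH2:9].[N:3]#[N:4]`

`C[C@@H:2]1[CH:1]=[C:6](Br)[CH2:9][N:4]=[N:3]1>>C/[CH:2]=[CH:1]\[C:6](Br)=[CH2:9].[N:4]#[N:3]`

Read from left to right, both reactions drawn here are of one class: each is a retro-Diels-Alder loss of dinitrogen from a 3,6-dihydropyridazine to a diene.

Same in both: a six-membered ring made of C1, C2, N3, N4, C9 and C6, with one double bond between N3 and N4 and another between C1 and C6. C2 carries a methyl group and a hydrogen and is a stereocentre. C1 carries one hydrogen, and C9 is a methylene carbon. Also the same in both: C2-N3 breaks and C9-N4 breaks, so the ring opens at two places and the N3, N4 unit leaves as dinitrogen. No new bond forms between atoms that were apart. C2-C1 rises to a double bond, C6-C9 rises to a double bond, and C1-C6 drops to a single bond. N4-N3 ends as the triple bond of dinitrogen.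

Now the one change, on C6. The dimethoxymethyl member has a dimethoxymethyl group there, joined through its central carbon; the bromo member has a bromine atom. C6 neither gains nor loses a bond to any atom, and it stands next to C9, which loses its bond to N4. In each product diene the group stays on C6, beside the methylene end at C9; the other end, C2, keeps the methyl group. The second product of both reactions is dinitrogen.

The numbers compared are electronic energies in the gas phase; both levels use one set of geometries, optimised at B3LYP-D3(BJ)/def2-SVP; a barrier means, for both members, the height above the reactant at its lowest located minimum; no lower barrier is named where the two lie within 1.0 kcal/mol.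

At B3LYP-D3(BJ)/def2-SVP one finds a barrier of 13.7 kcal/mol for the dimethoxymethyl member and of 12.8 kcal/mol for the bromo member: the two lie 0.9 kcal/mol apart, too close to call.

At ωB97M-V/def2-TZVP the barrier is 18.2 kcal/mol for the dimethoxymethyl member and 16.2 kcal/mol for the bromo member; between the two lies a gap of 2.0 kcal/mol, the bromo member being the lower.

The dimethoxymethyl member's barrier moves by +4.5 kcal/mol from B3LYP-D3(BJ)/def2-SVP to ωB97M-V/def2-TZVP, the bromo member's by +3.4 kcal/mol: the gap (the bromo member's barrier less the dimethoxymethyl member's) goes from -0.9 kcal/mol to -2.0 kcal/mol and so moves by 1.1 kcal/mol.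

Among 315 counted pairs that 253 reactions of the class form, the median size of a barrier's move is 3.4 kcal/mol, that of a gap's move 0.4 kcal/mol; 0.8 kcal/mol or less is the move of eight gaps in ten; the order that is called at B3LYP-D3(BJ)/def2-SVP, in 144 pairs, stands at ωB97M-V/def2-TZVP in 120, is turned round in none and is too close to call in 24; this pair is among those counted.

Should a further pair of this class come up, the gap at B3LYP-D3(BJ)/def2-SVP stands for the gap at ωB97M-V/def2-TZVP, give or take 0.8 kcal/mol in eight cases of ten; against a gap's 0.4 kcal/mol, a barrier's own median move is 3.4 kcal/mol: twice as much or more; what is counted is what the change of level does to a pair's gap, not the error of either level.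

With 1.1 kcal/mol, the move of this pair's gap lies beyond the allowance of 0.8 kcal/mol; too close to call at B3LYP-D3(BJ)/def2-SVP, the pair's order is called at ωB97M-V/def2-TZVP: the bromo member has the lower barrier.

How often such an estimate holds was counted on some computed cases of the class; for further cases it may hold less often.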